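`CC[C:1](C)=[N+:4]=[N-:8].O=C[CH:6]=[CH2:3]`

Two bonds have to be made in this step: C1-C6 forms and N8-C3 forms. No bond is broken outright. The partners are `CC[C:1](C)=[N+:4]=[N-:8]`, in which C1 carries an ethyl and a methyl group and is joined through N4 to the terminal N8, and `O=C[CH:6]=[CH2:3]`, in which C6 bears the aldehyde group and C3 is the methylene end. In the product `CC[C@:1]1(C)[N:4]=[N:8][CH2:3][C@@H:6]1C=O` the bond C6-C3 drops to a single bond, and so does C1-N4, while N4 and N8 stay joined by a double bond as drawn. The reacting atoms C1, N4, N8, C3 and C6 form a ring of five atoms at the transition state, where the aldehyde carbonyl group is s-trans to the reacting C6-C3 double bond.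

One saddle point, then, and one question with several parts. How high is the barrier? What does that number turn into when the kind of energy is changed, step by step, from the bare electronic energy to a free energy? Does the treatment of the low modes matter here, and the standard state?

A convention comes before any value: what follows is electronic energy at ωB97M-V/def2-TZVP on geometries from B3LYP-D3(BJ)/def2-SVP in the gas phase wherever nothing else is named, with each barrier counted from the separated molecules. On that footing the calculation finds a barrier of 6.5 kcal/mol in electronic energy above the separated molecules at ωB97M-V/def2-TZVP//B3LYP-D3(BJ)/def2-SVP in the gas phase.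

The next kind of energy includes the vibrational ground state, and going from electronic energy to electronic energy with zero-point energy at B3LYP-D3(BJ)/def2-SVP in the gas phase raises the barrier, counted from the separated molecules, by 1.9 kcal/mol. The corresponding value is a barrier of 8.4 kcal/mol in electronic energy with zero-point energy above the separated molecules at ωB97M-V/def2-TZVP//B3LYP-D3(BJ)/def2-SVP in the gas phase. For the thermal step, going from electronic energy to enthalpy at B3LYP-D3(BJ)/def2-SVP in the gas phase moves the barrier, counted from the separated molecules, by 0.9 kcal/mol, which counts as about the same; the saddle point then stands at a barrier of 7.4 kcal/mol in enthalpy above the separated molecules at ωB97M-V/def2-TZVP//B3LYP-D3(BJ)/def2-SVP in the gas phase.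

The free energy of activation is the difference in free energy between the transition state and the chosen reference state, and it is the quantity that enters a rate expression. In the harmonic treatment, going from electronic energy to free energy (harmonic, 1 atm) at B3LYP-D3(BJ)/def2-SVP in the gas phase raises the barrier, counted from the separated molecules, by 15.2 kcal/mol. This corresponds to a barrier of 21.8 kcal/mol in free energy (harmonic, 1 atm) above the separated molecules at ωB97M-V/def2-TZVP//B3LYP-D3(BJ)/def2-SVP in the gas phase. Moving the standard state yields a barrier of 19.9 kcal/mol in free energy (harmonic, 1 M) above the separated molecules at ωB97M-V/def2-TZVP//B3LYP-D3(BJ)/def2-SVP in the gas phase. With the low modes treated after Grimme, that standard state yields a barrier of 20.0 kcal/mol in free energy (low modes after Grimme, 1 M) above the separated molecules at ωB97M-V/def2-TZVP//B3LYP-D3(BJ)/def2-SVP in the gas phase. The remaining combination is a barrier of 21.9 kcal/mol in free energy (low modes after Grimme, 1 atm) above the separated molecules at ωB97M-V/def2-TZVP//B3LYP-D3(BJ)/def2-SVP in the gas phase.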